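The ring in which the bonds change, at the saddle point of `C1[C@@H:6]2[CH2:7]O[CH2:3][C@H:5]12>>C1[CH:6]=[CH:7]O[CH:3]=[CH:5]1.[H][H]`, consists of six reacting atoms: H7, C7, C6, C5, C3 and H3. The bonds that change in this step: a hydrogen-hydrogen bond forms, a carbon-carbon bond breaks, two carbon-hydrogen bonds break and two carbon-carbon single bonds become double bonds; the members of its class, steps that start from one molecule, drawn from two public data sets and recomputed here, share this pattern. The sorting looks at the changing bonds and at which of them share an atom, at nothing beyond in the molecule; the members hold up to 8 non-hydrogen atoms. The reactant is a bicycle: a five-membered ring of C3, C5, C6, C7 and one oxygen shares the edge C5-C6 with a three-membered ring, whose third corner is a methylene carbon. The oxygen links C3 and C7. Each of these two carbons bears two hydrogens, with H3 among those on C3 and H7 among those on C7. C5 and C6 are the two carbons common to both rings; each bears one hydrogen and is bonded to the methylene carbon. The bonds C3-H3 and C7-H7 break, and H3-H7 forms, which gives a molecule of dihydrogen. C5-C6, the edge common to both rings, breaks. C5-C3 rises to a double bond, and C7-C6 rises to a double bond. New in the other product is a six-membered ring in which the methylene carbon bridges C5 and C6 and a double bond stands on either side of the oxygen; C3 and C7 now bear one hydrogen each. The two barriers told here count from the minimum at the reactant end of the path; in this class one molecule passes through the saddle point; all at B3LYP-D3(BJ)/def2-SVP in the gas phase, the geometries and harmonic frequencies too. A barrier with zero-point energy is the electronic barrier plus the change in the energy that vibrations retain at absolute zero. For this step the calculation gives 78.0 kcal/mol in electronic energy and 71.8 kcal/mol with zero-point energy: its correction is -6.2 kcal/mol. Among 32 steps of this class the correction runs from -7.8 kcal/mol to -5.8 kcal/mol in four cases of five, with -7.0 kcal/mol as its median; the step told here lies inside that range. Taking 7.0 kcal/mol off the electronic barrier of each of these steps gave the one with zero-point energy to within 1.2 kcal/mol in at least four cases in five: the margin to keep. What the median correction gives here, 71.0 kcal/mol, misses the computed 71.8 kcal/mol by 0.8 kcal/mol: inside the margin.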